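What can we say about this barrier before anything is computed for this molecule? Let us start from what is drawn on the board. The reactant is `C[CH2:7][CH:9](C)[NH:8][CH3:6]`, a single open chain with one nitrogen, N8, in the middle. On one side N8 carries C6, which holds the hydrogen H6. On the other side it carries C9, and C9 is joined to C7. The products are `C[CH-:9][NH+:8]=[CH2:6]` and `C[CH3:7]`.

Now we read off the bonds. C9-C7 breaks, and the two-carbon end of the chain is set free. C6-H6 breaks, and C7-H6 forms, so the hydrogen goes with the departing carbon and the small product leaves as a closed-shell molecule. What stays behind is drawn with a positive formal charge on N8 and a negative one on C9, and C6-N8 rises to a double bond. If we trace H6, C6, N8, C9 and C7 round, the reacting atoms form a ring of five atoms at the transition state.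

By what do we sort this reaction together with others?

The members of the class share this much: C7-H6 forms, C9-C7 and C6-H6 break, and C9-N8 and C6-N8 change their bond order, from one reactant molecule, in the RGD1 data set, computed anew at B3LYP-D3(BJ)/def2-SVP. Nothing else is shared by rule. The numbers of the class are counted over 43 of the reactions of this class from the RGD1 data set that we have computed anew, each with a path of our own that joins its two ends.

Before we write an energy on the board we fix the convention: barriers are counted from the minimum at the reactant end of the path; unless something else is named they are given in electronic energy, in the gas phase, at ωB97M-V/def2-TZVP//B3LYP-D3(BJ)/def2-SVP. With that settled, the anchor for our reaction is a median barrier of the class of 83.9 kcal/mol in electronic energy above the minimum at the reactant end of the path.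

How high does the card put our own case, and how close does it come? Here the class card's estimate of 84.1 kcal/mol for the barrier in electronic energy above the minimum at the reactant end of the path at ωB97M-V/def2-TZVP//B3LYP-D3(BJ)/def2-SVP in the gas phase, made without this reaction, came out 1.1 kcal/mol too high. How well does such an estimate do across the set? The count yields a mean absolute error of 5.2 kcal/mol for the card's own estimate of the barrier in electronic energy (the median of the other members), each member left out in turn, and for 28% of the members the left-out estimate lies within two kcal/mol of the calculated barrier.

Now we turn to the molecule's own energies. The calculation finds an 83.0 kcal/mol barrier in electronic energy above the minimum at the reactant end of the path at ωB97M-V/def2-TZVP//B3LYP-D3(BJ)/def2-SVP in the gas phase. Where do the products lie? For them we get a reaction energy of 49.3 kcal/mol in electronic energy between the minima at the two ends of the path at ωB97M-V/def2-TZVP//B3LYP-D3(BJ)/def2-SVP in the gas phase.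

The lengths remain. How long is the new bond to hydrogen at the saddle points of the set? We have a median C7-H6 length of 1.47 Å at the transition states of the class, between a 10th-percentile C7-H6 length of 1.31 Å and a 90th-percentile C7-H6 length of 1.53 Å. For the bond that gives up the hydrogen there is a 90th-percentile C6-H6 length of 1.51 Å.

What does the card say for the three bonds of our reaction? For the forming bond, the class card's estimate of 1.47 Å for C7-H6 at the transition state, made without this reaction, came out 0.02 Å too short. For the carbon-carbon bond, the class card's estimate of 2.61 Å for C9-C7 at the transition state, made without this reaction, came out 0.03 Å too long. For the hydrogen's old bond, the class card's estimate of 1.36 Å for C6-H6 at the transition state, made without this reaction, came out 0.02 Å too long. The optimised saddle point itself has lengths of 1.49 Å for C7-H6 and 2.58 Å for C9-C7 and 1.34 Å for C6-H6 at the transition state.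

How far have the two breaking bonds changed there? For that we need one further convention: bond orders are Wiberg bond orders in the IAO basis, at B3LYP-D3(BJ)/def2-SVP. By this measure, at the transition state, C9-C7 is further along than C6-H6, and this is a central transition state.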